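Each of these four cycloadditions joins a butadiene that carries one group on an inner carbon to the same divinyl ketone, as in `N#C[C:6]([CH:1]=[CH2:4])=[CH2:3].C=CC(=O)[CH:5]=[CH2:7]>>C=CC(=O)[C@@H:5]1[CH2:4][CH:1]=[C:6](C#N)[CH2:3][CH2:7]1`. In every member C6 bears the varied group, and C6 is bonded to C1 and to the methylene end C3. The other end of the diene, C4, sits on C1. The ketone reacts through one vinyl group: C5 bears the carbonyl directly and C7 is the methylene end of that vinyl group. The second vinyl group stays untouched in the product, here `C=CC(=O)[C@@H]1CC=C(C#N)CC1`.

Two new bonds close the ring: C4-C5 forms and C3-C7 forms. The reacting atoms make a ring of six atoms at the transition state. C1-C6 rises to a double bond, while C4-C1, C6-C3 and C5-C7 each drops to a single bond.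

The members differ only at C6, one bond from the reacting atom C3 and two bonds from the reacting atom C4. The cyano member `C=CC(=C)C#N` attaches its group through carbon. The bromo member `C=CC(=C)Br`, the fluoro member `C=CC(=C)F` and the chloro member `C=CC(=C)Cl` each attach a halogen atom directly.

What does the group on C6 do to the barrier? The forecaster reasoned that the carbonyl would leave the dienophile electron-poor. It reasoned that the barrier would depend mainly on how high the filled frontier orbital of the diene lay. Bromine was expected to raise that orbital the most. Chlorine should do the same somewhat less well. The forecaster judged that fluorine would be a poor donor because its electronegativity would drag the whole diene down in energy. The cyano group was expected to lower the filled orbital and pull it away from the dienophile. The forecaster expected that the barriers would rise from bromo through chloro and fluoro to cyano.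

The level is ωB97M-V/def2-TZVP//B3LYP-D3(BJ)/def2-SVP in the gas phase and the energies are given in electronic energy, unless something else is named; a barrier is counted from the separated molecules. For the four barriers, the blind forecast that the barriers would rise in the order the bromo member, the chloro member, the fluoro member and the cyano member does not hold: in rising order of the barrier in electronic energy above the separated molecules at ωB97M-V/def2-TZVP//B3LYP-D3(BJ)/def2-SVP in the gas phase: the cyano member, 14.2 kcal/mol, and the bromo member, 14.6 kcal/mol, and the chloro member, 14.7 kcal/mol, about the same; the fluoro member, 15.8 kcal/mol. Across the series this amounts to a range of 1.6 kcal/mol between the lowest and the highest value of the barrier in electronic energy above the separated molecules at ωB97M-V/def2-TZVP//B3LYP-D3(BJ)/def2-SVP in the gas phase in the series. Beside it stands a range of 2.1 kcal/mol between the lowest and the highest value of the barrier in electronic energy above the separated molecules at B3LYP-D3(BJ)/def2-SVP in the gas phase in the series.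

Which other quantity changes from member to member? The reaction energy is the first to ask about. The calculation gives a reaction energy of -49.2 kcal/mol in electronic energy between the separate, relaxed molecules of the two sides at ωB97M-V/def2-TZVP//B3LYP-D3(BJ)/def2-SVP in the gas phase for the cyano member. Next comes a reaction energy of -48.6 kcal/mol in electronic energy between the separate, relaxed molecules of the two sides at ωB97M-V/def2-TZVP//B3LYP-D3(BJ)/def2-SVP in the gas phase for the bromo member. Beside these stands a reaction energy of -47.2 kcal/mol in electronic energy between the separate, relaxed molecules of the two sides at ωB97M-V/def2-TZVP//B3LYP-D3(BJ)/def2-SVP in the gas phase for the fluoro member. The remaining member has a reaction energy of -48.1 kcal/mol in electronic energy between the separate, relaxed molecules of the two sides at ωB97M-V/def2-TZVP//B3LYP-D3(BJ)/def2-SVP in the gas phase for the chloro member.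

Charges come next, starting at the methylene end beside the varied group. The charges are IAO charges and the bond orders are of Wiberg's kind, in the IAO basis, at B3LYP-D3(BJ)/def2-SVP. In rising order of the charge on C3 at the transition state: the fluoro member, -0.29 e; the bromo member, -0.25 e, and the chloro member, -0.25 e, about the same; the cyano member, -0.22 e. The carbon that bears the carbonyl carries -0.18 e on C5 at the transition state of the cyano member and -0.20 e on C5 at the transition state of the bromo member. The other two stand at -0.21 e on C5 at the transition state of the fluoro member and -0.20 e on C5 at the transition state of the chloro member.

How far have the new bonds come? The transition state is early in all four members. In numbers, the two forming bonds have made 33% of their change in bond order on average at the transition state of the cyano member, and the two forming bonds have made 34% of their change in bond order on average at the transition state of the bromo member. Likewise, the two forming bonds have made 34% of their change in bond order on average at the transition state of the fluoro member, and the two forming bonds have made 34% of their change in bond order on average at the transition state of the chloro member.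

The two new bonds can also be set against each other. Taking the cyano member, at the transition state of the cyano member, C3-C7 is further along than C4-C5. At the transition state of the bromo member, C3-C7 is further along than C4-C5. At the transition state of the fluoro member, C4-C5 is less advanced than C3-C7. At the transition state of the chloro member, C3-C7 is further along than C4-C5. The optimised structures have C3-C7 at 2.05 Å at the transition state of the cyano member and C3-C7 at 2.05 Å at the transition state of the bromo member, and the halogen pair that remains has C3-C7 at 2.04 Å at the transition state of the fluoro member and C3-C7 at 2.04 Å at the transition state of the chloro member.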